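Which bonds have to be made and broken in `COC(OC)[C:8]#[N+:5][N-:6]/[CH:3]=[N:9]/C>>COC(OC)[c:8]1[n:9](C)[cH:3][n:6][n:5]1`? C8-N9 is the one new bond: it joins the two ends of the chain C8, N5, N6, C3, N9, and a five-membered ring closes. As drawn, no bond breaks. The dimethoxymethyl group stays on C8 and the methyl group stays on N9. Other bonds change in order: C3-N9 drops to a single bond, N6-C3 gains double-bond character, and C8-N5, a triple bond in the reactant, stands in the ring of the product.

As drawn, from left to right, this step is a ring closure of an N-imidoyl nitrile imine to a 4H-1,2,4-triazole.

A sceptic asks next what a barrier for this step is worth, since every barrier belongs to a level. The saddle point and the minima on both sides were optimised at B3LYP-D3(BJ)/def2-SVP in the gas phase, and every other level here is a single point on those structures. Three questions are open. How high is the barrier at the level of the geometry? What number appears once the dispersion term is taken away? How far does the number depend on the basis set?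

Unless the sentence names something else, read every energy as electronic energy at B3LYP-D3(BJ)/def2-SVP in the gas phase and every barrier as measured from the reactant at its lowest located minimum.

A reference comes first, and the calculation provides a barrier that comes to 6.9 kcal/mol in electronic energy above the reactant at its lowest located minimum at B3LYP-D3(BJ)/def2-SVP in the gas phase. The whole step carries a -59.9 kcal/mol reaction energy in electronic energy between the reactant and the product, each at its lowest located minimum at B3LYP-D3(BJ)/def2-SVP in the gas phase.

Now the dispersion term comes off and the basis set stays. What remains is a barrier that comes to 8.1 kcal/mol in electronic energy above the reactant at its lowest located minimum at B3LYP/def2-SVP//B3LYP-D3(BJ)/def2-SVP in the gas phase. For the whole step there is a -57.3 kcal/mol reaction energy in electronic energy between the reactant and the product, each at its lowest located minimum at B3LYP/def2-SVP//B3LYP-D3(BJ)/def2-SVP in the gas phase. At B3LYP-D3(BJ)/def2-SVP, in electronic energy, the D3(BJ) dispersion term lowers the barrier, counted from the reactant at its lowest located minimum, by 1.2 kcal/mol.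

What happens when the basis set is exchanged and the dispersion term stays? This single point yields a barrier that comes to 5.8 kcal/mol in electronic energy above the reactant at its lowest located minimum at B3LYP-D3(BJ)/6-31G(d)//B3LYP-D3(BJ)/def2-SVP in the gas phase. The whole step carries a -60.7 kcal/mol reaction energy in electronic energy between the reactant and the product, each at its lowest located minimum at B3LYP-D3(BJ)/6-31G(d)//B3LYP-D3(BJ)/def2-SVP in the gas phase. With B3LYP-D3(BJ)/def2-SVP as the reference, B3LYP-D3(BJ)/6-31G(d)//B3LYP-D3(BJ)/def2-SVP gives a barrier, counted from the reactant at its lowest located minimum, that is 1.1 kcal/mol lower, in electronic energy in the gas phase.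

One pairing remains: that same basis set, with the dispersion term removed. Here the calculation returns a barrier that comes to 7.0 kcal/mol in electronic energy above the reactant at its lowest located minimum at B3LYP/6-31G(d)//B3LYP-D3(BJ)/def2-SVP in the gas phase. The whole step comes with a -58.1 kcal/mol reaction energy in electronic energy between the reactant and the product, each at its lowest located minimum at B3LYP/6-31G(d)//B3LYP-D3(BJ)/def2-SVP in the gas phase. With B3LYP-D3(BJ)/def2-SVP as the reference, B3LYP/6-31G(d)//B3LYP-D3(BJ)/def2-SVP moves the barrier, counted from the reactant at its lowest located minimum, by no more than 0.1 kcal/mol, in electronic energy in the gas phase: the two values count as about the same.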